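`[BH3-:7][NH3+:1].N#Cc1cccc([C:9](C2CC2)=[O:6])c1`

On the board, C9 carries O6 through a double bond, with a cyclopropyl ring on one side and a benzene ring on the other, and that benzene ring bears a cyano group meta to C9. The partner is a boron joined to a nitrogen: B7 carries H7, N1 carries H1, and the two atoms hold formal charges of minus and plus. Let's write the step as drawn: `[BH3-:7][NH3+:1].N#Cc1cccc([C:9](C2CC2)=[O:6])c1>>[BH2:7][NH2:1].N#Cc1cccc([C@@H:9](C2CC2)[OH:6])c1`. The step drawn here, read from left to right, is a transfer of two hydrogens from an amine borane to a carbonyl group. Two bonds form, H7-C9 and H1-O6, and two break, B7-H7 and H1-N1.

What should we make of these structures? The forecaster reasoned that both rings conjugate with the carbonyl. The forecaster reasoned that this conjugation would make C9 less willing to pyramidalize. The forecaster expected the meta cyano group to ease the attack on C9 by induction. The forecaster expected a barrier above that of a small aliphatic ketone. The forecaster judged that the absence of solvent assistance would push the barrier up. For the overall energy, the forecaster reasoned that replacing the carbonyl with new carbon-hydrogen and oxygen-hydrogen bonds should be strongly favourable. The forecaster reasoned that the boron-nitrogen pi bond would keep the cost on the other side small. The forecaster expected a moderately exothermic step.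

Before we write any height on the board, a convention: barriers are counted from the separated molecules; unless something else is named they are given in electronic energy, in the gas phase, at ωB97M-V/def2-TZVP//B3LYP-D3(BJ)/def2-SVP. We begin with the bare electronic energy, where the calculation gives a barrier in electronic energy above the separated molecules at ωB97M-V/def2-TZVP//B3LYP-D3(BJ)/def2-SVP in the gas phase that comes to 7.6 kcal/mol. As for the climb itself, the blind forecast of 27.0 kcal/mol for the barrier in electronic energy above the separated molecules at ωB97M-V/def2-TZVP//B3LYP-D3(BJ)/def2-SVP in the gas phase was 19.4 kcal/mol too high.

Now we walk through the kinds of energy. Next on the board comes a barrier in electronic energy with zero-point energy above the separated molecules at ωB97M-V/def2-TZVP//B3LYP-D3(BJ)/def2-SVP in the gas phase that comes to 6.4 kcal/mol. Beside it we write a barrier in enthalpy above the separated molecules at ωB97M-V/def2-TZVP//B3LYP-D3(BJ)/def2-SVP in the gas phase that comes to 5.5 kcal/mol. Passing to free energy, we have a barrier in free energy (harmonic, 1 atm) above the separated molecules at ωB97M-V/def2-TZVP//B3LYP-D3(BJ)/def2-SVP in the gas phase that comes to 17.9 kcal/mol. Now the low modes get their treatment, and we write a barrier in free energy (low modes after Grimme, 1 atm) above the separated molecules at ωB97M-V/def2-TZVP//B3LYP-D3(BJ)/def2-SVP in the gas phase that comes to 18.4 kcal/mol.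

The standard state of a free energy for dissolved molecules is the reference concentration, the molar one, at which each species is counted. On that footing we have a barrier in free energy (harmonic, 1 M) above the separated molecules at ωB97M-V/def2-TZVP//B3LYP-D3(BJ)/def2-SVP in the gas phase that comes to 16.0 kcal/mol. Our final entry of this kind is a barrier in free energy (low modes after Grimme, 1 M) above the separated molecules at ωB97M-V/def2-TZVP//B3LYP-D3(BJ)/def2-SVP in the gas phase that comes to 16.5 kcal/mol.

Now the zero. The two partners can first form a complex, and that minimum at the reactant end of the path is a starting point of its own. Counted from the complex of the two partners the barrier in electronic energy at B3LYP-D3(BJ)/def2-SVP in the gas phase is 12.0 kcal/mol higher than counted from the separated molecules. The depth of the complex is no sharp number here: in a double-zeta basis close partners borrow each other's basis functions, and that lowers both the complex and the transition state by a few kcal/mol against the separated molecules. Let's take the complex as our zero and go through the kinds again. We start with a barrier in electronic energy above the complex of the two partners at ωB97M-V/def2-TZVP//B3LYP-D3(BJ)/def2-SVP in the gas phase that comes to 17.7 kcal/mol. Across the board from it stands a barrier in free energy (low modes after Grimme, 1 M) above the complex of the two partners at ωB97M-V/def2-TZVP//B3LYP-D3(BJ)/def2-SVP in the gas phase that comes to 16.5 kcal/mol.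

Where does the step lead? We find a -17.7 kcal/mol reaction energy in electronic energy between the separate, relaxed molecules of the two sides at ωB97M-V/def2-TZVP//B3LYP-D3(BJ)/def2-SVP in the gas phase. We get a -12.4 kcal/mol reaction energy in electronic energy between the minima at the two ends of the path at ωB97M-V/def2-TZVP//B3LYP-D3(BJ)/def2-SVP in the gas phase. We note a -10.1 kcal/mol reaction energy in electronic energy between the minima at the two ends of the path at B3LYP-D3(BJ)/def2-SVP in the gas phase. The blind forecast of -17.0 kcal/mol for the reaction energy in electronic energy between the separate, relaxed molecules of the two sides at ωB97M-V/def2-TZVP//B3LYP-D3(BJ)/def2-SVP in the gas phase was 0.7 kcal/mol too high, which counts as a hit.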